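Acetoxy member: `CC(=O)O[C@:8]1(C)[CH2:9][CH:1]=[N:3]1>>CC(=O)O/[C:8](C)=[N:3]/[CH:1]=[CH2:9]`
Formyl member: `C[C@@:8]1(C=O)[CH2:9][CH:1]=[N:3]1>>C/[C:8](C=O)=[N:3]\[CH:1]=[CH2:9]`
As drawn, from left to right, either reaction is a four-electron ring opening of a 1-azetine.

One change between the two structures: the group on C8, the ring carbon that loses its bond to C9. The acetoxy member has an acetoxy group there, attached through its ester oxygen; the formyl member has a formyl group, attached through its carbonyl carbon. Everything else is shared. Each reactant is a four-membered ring of C8, C9, C1 and N3, with a methylene at C9, a double bond between C1 and N3, and a methyl group on C8 beside the varied group. In both members C9-C8 breaks and the ring opens. C9-C1 rises to a double bond, N3-C8 rises to a double bond, and C1-N3 drops to a single bond. Each product is an open-chain azadiene, with a terminal methylene at C9 and with C8 still carrying the methyl and the varied group.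

The energies at both levels rest on the geometries optimised at B3LYP-D3(BJ)/def2-SVP; for either member a barrier is the height above the reactant at its lowest located minimum; two barriers that lie 1.0 kcal/mol or less apart count as too close to call; every barrier below is an electronic energy in the gas phase. For the acetoxy member the barrier at B3LYP-D3(BJ)/def2-SVP is 28.8 kcal/mol, for the formyl member it is 34.3 kcal/mol: the acetoxy member has the lower one, by 5.5 kcal/mol. The barriers at B3LYP-D3(BJ)/def2-TZVP are 28.5 kcal/mol for the acetoxy member and 33.1 kcal/mol for the formyl member; the gap is 4.6 kcal/mol, and the lower barrier is the acetoxy member's. The barriers move by -0.3 kcal/mol for the acetoxy member and by -1.2 kcal/mol for the formyl member between B3LYP-D3(BJ)/def2-SVP and B3LYP-D3(BJ)/def2-TZVP; the gap between the two, counted as the formyl member's barrier less the acetoxy member's, changes from +5.5 kcal/mol to +4.6 kcal/mol, by 0.9 kcal/mol. For the 399 pairs counted in this class, which 336 reactions make up, a barrier's move has a median size of 1.3 kcal/mol, a gap's move one of 0.3 kcal/mol, and eight of ten gaps move by no more than 1.0 kcal/mol; 266 of the pairs have a gap that is called at B3LYP-D3(BJ)/def2-SVP: at B3LYP-D3(BJ)/def2-TZVP the order is kept in 243 of these, turned round in none and too close to call in 23; the count holds this pair too. When a further pair of the class is taken up, the estimate of the gap at B3LYP-D3(BJ)/def2-TZVP is the gap at B3LYP-D3(BJ)/def2-SVP, to within 1.0 kcal/mol in eight cases of ten; a single barrier is another matter: its median move, 1.3 kcal/mol, is at least twice the gap's, 0.3 kcal/mol; what is counted is how the change of level carries through a pair, not the error of either level. This pair's own move of the gap, 0.9 kcal/mol, lies within the 1.0 kcal/mol of eight in ten; the acetoxy member has the lower barrier at B3LYP-D3(BJ)/def2-SVP and at B3LYP-D3(BJ)/def2-TZVP alike: the order holds.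

How often such an estimate holds was counted on some computed cases of the class; for further cases it may hold less often.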